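The 2-furyl member: `O=[S@@:1]1[O:4][CH2:3][CH:7]=[CH:2][C@@H:8]1c1ccco1>>O=[S:1]=[O:4].c1coc(/[CH:8]=[CH:2]/[CH:7]=[CH2:3])c1`

The 4-acetylphenyl member: `CC(=O)c1ccc([C@H:8]2[CH:2]=[CH:7][CH2:3][O:4][S@:1]2=O)cc1>>CC(=O)c1ccc(/[CH:8]=[CH:2]/[CH:7]=[CH2:3])cc1.O=[S:1]=[O:4]`

The two reactions drawn here belong to one class: read from left to right, each is a retro-hetero-Diels-Alder loss of sulfur dioxide from a sultine to a diene.

The single change between the two structures is the group on C8: a furan ring joined through the ring carbon next to its oxygen in the 2-furyl member, and a benzene ring with an acetyl group on the carbon opposite the point of attachment in the 4-acetylphenyl member. Apart from that group, both reactants have the same six-membered ring, made up of S1, O4, C3, C7, C2 and C8. S1 bears an exocyclic oxygen atom and is joined to O4 and C8. C3 is a methylene carbon between O4 and C7, C7 and C2 share the ring's double bond, and C8 closes the ring to S1. Both reactions open this ring at two places: C8-S1 and C3-O4 break, and no new link appears between atoms that were apart. C2-C7 drops to a single bond. C8-C2 rises to a double bond, C7-C3 rises to a double bond, and O4-S1 rises to a double bond. The varied group sits directly on C8, an atom that loses a bond. The products are sulfur dioxide, which holds S1 and O4, and an open-chain diene running from C8 through C2 and C7 to the terminal methylene carbon C3, with the varied group on C8 and the C8-C2 double bond drawn trans.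

The kind of energy and the level stay the same throughout: electronic energy, at B3LYP-D3(BJ)/def2-SVP; the energies in both media rest on the geometries optimised in the gas phase; either member's barrier starts from the reactant at its lowest located minimum; no lower barrier is named where the two lie within 1.0 kcal/mol. In the gas phase, the 2-furyl member has a barrier of 16.8 kcal/mol and the 4-acetylphenyl member one of 18.1 kcal/mol; between the two lies a gap of 1.3 kcal/mol, the 2-furyl member being the lower. For the 2-furyl member the barrier in a conductor-like polarizable continuum model of acetonitrile is 16.0 kcal/mol, for the 4-acetylphenyl member it is 17.2 kcal/mol; the 2-furyl member's is the lower by 1.2 kcal/mol. The 2-furyl member's barrier moves by -0.8 kcal/mol from the gas phase to the conductor-like model of acetonitrile, the 4-acetylphenyl member's by -0.9 kcal/mol; the 4-acetylphenyl member's barrier less the 2-furyl member's makes a gap of +1.3 kcal/mol before the change and of +1.2 kcal/mol after, a move of 0.1 kcal/mol. Among 289 counted pairs that 249 reactions of the class form, a single barrier moves by a median of 0.5 kcal/mol, the gap of a pair by a median of 0.4 kcal/mol, signs left aside; eight of ten gaps stay within 0.9 kcal/mol; 148 of the pairs have a gap that is called in the gas phase: in the conductor-like model of acetonitrile the order is kept in 124 of these, turned round in none and too close to call in 24; this pair is among those counted. Turning to a further pair of the class, take the gap in the gas phase as the estimate of the gap in the conductor-like model of acetonitrile, usually to within 0.9 kcal/mol; against a gap's 0.4 kcal/mol, a barrier's own median move is 0.5 kcal/mol: more, but not twice as much; how true the continuum model is lies outside these numbers. Worked on this pair: a move of 0.1 kcal/mol, within the allowance of 0.9 kcal/mol; and the order stands: the lower barrier is the 2-furyl member's in the gas phase and in the conductor-like model of acetonitrile.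

How often such an estimate holds was counted on some computed cases of the class; for further cases it may hold less often.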